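Look at the two structures with me, beginning where the forecaster began. The forecaster thought of a ring contraction on seeing `N[c:3]1[cH:6][nH][o:8][c:5]1=[O:2]` turn into `N[C:3](=[C:5]=[O:2])[CH:6]1N[O:8]1`. Read it off the drawing yourself. In the reactant, O8 is a ring atom bonded to the carbonyl carbon C5 and to the ring nitrogen. C5-O8 breaks. C6-O8 forms. C6, the nitrogen and O8 then make a ring of three atoms, and C5 stays attached to C3 alone, still carrying O2. Which atoms take part at the saddle point? C6, C3, C5 and O8, a ring of four.

What did the forecaster make of that? The forecaster reasoned that the amino group on C3 feeds a conjugated system running through the ring to the carbonyl group (a mistake: the amino group is only cross-conjugated with the carbonyl, and it is the ring nitrogen that donates through to it), and that this conjugation would be largely given up in the product. It reasoned that a five-membered ring would be exchanged for a three-membered ring with two heteroatoms and a cumulated double bond. The forecaster concluded that the product should lie well above the reactant in energy. The forecaster inferred that the transition state would therefore look like the product, with the breaking bond already stretched and the forming bond already short. The forecaster also argued that no partner in the surroundings could help the departing oxygen, and it reasoned that the barrier should exceed that of ordinary thermal rearrangements.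

Now to what the calculation gives, geometry before energy. At the start of the path you find a C5-O8 distance of 1.38 Å at the reactant end of the path. The saddle point shows 1.83 Å for C6-O8 and 2.07 Å for C5-O8 at the transition state, and the closing bond ends at a C6-O8 distance of 1.39 Å at the product end of the path. How far has each bond travelled? A word on definitions: charges are IAO charges and bond orders are Wiberg bond orders in the IAO basis, at B3LYP-D3(BJ)/def2-SVP. By that measure C5-O8 has covered 71% of the way to its product bond order at the transition state, while C6-O8 has covered 43% of the way to its product bond order. As for the sequence, along the path C5-O8 changes before C6-O8, and along the path the bonds change in one stage. Where does the charge go? The calculation gives a charge of -0.24 e on O8 at the reactant end of the path and a charge of -0.43 e on O8 at the transition state.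

Then the energies, and you need the convention for them: what follows is electronic energy at M06-2X/def2-TZVP on geometries from B3LYP-D3(BJ)/def2-SVP in the gas phase wherever nothing else is named, with each barrier counted from the minimum at the reactant end of the path. The calculation gives a reaction energy of 50.4 kcal/mol in electronic energy between the minima at the two ends of the path at M06-2X/def2-TZVP//B3LYP-D3(BJ)/def2-SVP in the gas phase. The climb to the saddle point comes out as a barrier of 88.1 kcal/mol in electronic energy above the minimum at the reactant end of the path at M06-2X/def2-TZVP//B3LYP-D3(BJ)/def2-SVP in the gas phase.

That leaves the verdicts, item by item. On the closing bond, the blind forecast of 1.75 Å for C6-O8 at the transition state came out 0.08 Å too short, which counts as a hit. On the opening bond, the forecast of 1.95 Å for C5-O8 came out 0.12 Å too short, which counts as a hit. On the place of the saddle point along the path, the blind forecast that the transition state would be late does not hold: the saddle point is central. And on the height of the climb, the blind forecast of 47.0 kcal/mol for the barrier in electronic energy above the minimum at the reactant end of the path at M06-2X/def2-TZVP//B3LYP-D3(BJ)/def2-SVP in the gas phase came out 41.1 kcal/mol too low.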